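`Br[C:3]#[N+:4][O-:5].C1C[C:9](=[O:2])C1`

The question: with C3-O2 and O5-C9 to be made in `Br[C:3]#[N+:4][O-:5].C1C[C:9](=[O:2])C1>>Br[C:3]1=[N:4][O:5][C:9]2(CCC2)[O:2]1`, what does each side of this step hold, and where does the step stand in its class?

As drawn, from left to right, this step is a 1,3-dipolar cycloaddition of a nitrile oxide to a carbonyl group.

C3-O2 and O5-C9 are the new bonds on the product side; no pair of atoms comes apart. C3-N4 drops to a double bond, and O2-C9 drops to a single bond. On the left stand two molecules. The first is a nitrile oxide, with bromine on C3, a triple bond from C3 to N4, and O5 on N4; N4 carries a formal positive charge and O5 a formal negative one. The second is cyclobutanone, whose carbonyl carbon C9 lies in a ring of four carbons and bears O2. On the right stands one molecule with no formal charges. Its new ring has five atoms, C3, N4, O5, C9 and O2, with bromine on C3. C9 is the spiro centre shared with the ring of four carbons.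

Reaction energies are differences between the separate, relaxed molecules of the two sides; only the level of the energy changes: the geometries are those of B3LYP-D3(BJ)/def2-SVP; the comparison is of electronic energies in the gas phase. The reaction energy of this step is -40.8 kcal/mol at M06-2X/def2-TZVP, -43.3 kcal/mol at ωB97M-V/def2-TZVP; that is a shift of -2.5 kcal/mol. Over 73 counted steps of this class, the shift has a median of -2.1 kcal/mol, eight of ten from -2.7 kcal/mol to -1.2 kcal/mol; among those counted, this step lies inside that span. Given a further step of the class, its reaction energy at M06-2X/def2-TZVP less 2.1 kcal/mol stands for the one at ωB97M-V/def2-TZVP, allowing 0.9 kcal/mol, that span's farthest reach from its median; that margin is on the change of level alone. This step by the rule: -40.8 kcal/mol less 2.1 kcal/mol comes to -42.9 kcal/mol; the calculation at ωB97M-V/def2-TZVP has -43.3 kcal/mol; 0.4 kcal/mol apart, inside the margin.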